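`CC(=O)[N-:1]/[N+:5](C)=[N:6]/C.CS[C:9]#[C:4]C`

Two bonds have to be made: N6-C9 forms and N1-C4 forms, and in the same step N6-N5 drops to a single bond while C9-C4 drops to a double bond. Nothing is cut outright: every pair of atoms joined in the starting materials is still joined in the product. The whole step, written out, is `CC(=O)[N-:1]/[N+:5](C)=[N:6]/C.CS[C:9]#[C:4]C>>CS[C:9]1=[C:4](C)[N:1](C(C)=O)[N:5](C)[N:6]1C`.

I take the two molecules in turn. One of them, `CC(=O)[N-:1]/[N+:5](C)=[N:6]/C`, is a chain of three nitrogens, N1, N5 and N6. N1 stands at one end, with a formal negative charge, and carries the acetyl group. N5 is the middle atom, with a formal positive charge and a methyl group of its own. N6 stands at the other end, double-bonded to N5, and carries a methyl group as well.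

The other molecule, `CS[C:9]#[C:4]C`, has a carbon-carbon triple bond between C9 and C4. C9 carries the methylthio group, with the sulfur directly on that carbon. C4 carries a plain methyl group.

The product, `CS[C:9]1=[C:4](C)[N:1](C(C)=O)[N:5](C)[N:6]1C`, is a five-membered ring of three nitrogens and two carbons. Going round it, the atoms run N1, N5, N6, C9, C4 and back to N1. As drawn, the formal charges of the chain are gone, and each of the three nitrogens now has three single bonds. The ring keeps one double bond, between C9 and C4. Every group stays on the atom that carried it at the start: the acetyl group on N1, a methyl group each on N5 and N6, the methylthio group on C9 and a methyl group on C4. In the ring, N1 with its acetyl group is bonded to C4 with its methyl group, and N6 with its methyl group is bonded to C9 with its methylthio group.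

As drawn, this reaction is a 1,3-dipolar cycloaddition of an azimine to an alkyne; a card of that class is counted over 36 such reactions that we have computed ourselves, each with a path that joins its two ends; all of them pair an azimine with an internal alkyne or ethyne; of this reaction the same holds, and the card was counted without it. Energies are electronic energies at ωB97M-V/def2-TZVP//B3LYP-D3(BJ)/def2-SVP in the gas phase; a barrier counts from the separated molecules. From 8.0 kcal/mol to 21.5 kcal/mol run the middle eight tenths of the card's barriers; their median, 13.7 kcal/mol, is what the card estimates for this reaction. The card's test on itself: each member is left out in turn and given the median of the others; the mean absolute error is 3.5 kcal/mol, and 53% of the estimates lie within two kcal/mol. Calculated, this reaction's barrier is 10.1 kcal/mol. This barrier lies inside the span in which eight of ten of the card's barriers lie. The estimate is 3.6 kcal/mol too high; this miss is about as large as the card's mean error, 3.5 kcal/mol. At the saddle point, N6-C9 measures 2.08 Å to 2.20 Å in eight of ten of the card's reactions; the estimate, their median, is 2.16 Å, the calculated length 2.21 Å, 0.05 Å apart; N1-C4 measures 2.12 Å to 2.22 Å in eight of ten of the card's reactions; the estimate, their median, is 2.19 Å, the calculated length 2.18 Å, 0.01 Å apart. The two forming bonds are equally long to within 0.03 Å, in the estimate and in the calculation. As judged by how far its bonds have changed, the saddle point is early.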